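`Oc1ccc([C@H:3]2[CH:2]=[CH:4][CH2:1]2)cc1`

Look at the two drawings and the only thing that differs is the group on C3. The starting materials are the cyclobutenes `Oc1ccc([C@H:3]2[CH:2]=[CH:4][CH2:1]2)cc1` and `[CH:4]1=[CH:2][C@H:3](Cc2ccccc2)[CH2:1]1`. In the 4-hydroxyphenyl member the ring is bonded straight to C3. In the benzyl member a methylene stands between C3 and the phenyl ring. Either way, the change sits on an atom that loses a bond. The step for the first of these reads `Oc1ccc([C@H:3]2[CH:2]=[CH:4][CH2:1]2)cc1>>Oc1ccc(/[CH:3]=[CH:2]/[CH:4]=[CH2:1])cc1`, and the benzyl member runs through the same labelled atoms. C3-C1 breaks, C3-C2 and C4-C1 gain double-bond character, and C2-C4 drops to a single bond.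

The forecaster reasoned that an aryl ring on C3 could conjugate with the developing diene at the transition state. It reasoned that the saturated C3 of the reactant would give the ring nothing to overlap with. The forecaster expected the para-hydroxy group to make the ring somewhat better at delocalizing electron density. The forecaster judged that the methylene would block conjugation in the benzyl member. It reasoned that this conjugation would be only partly developed at the transition state, which would limit the gap between the two barriers. The forecaster expected the 4-hydroxyphenyl member to have the lower barrier.

The level is ωB97M-V/def2-TZVP//B3LYP-D3(BJ)/def2-SVP in the gas phase and the energies are given in electronic energy, unless something else is named; a barrier is counted from the reactant at its lowest located minimum. The blind forecast that the 4-hydroxyphenyl member would have the lower barrier holds: the barrier in electronic energy above the reactant at its lowest located minimum at ωB97M-V/def2-TZVP//B3LYP-D3(BJ)/def2-SVP in the gas phase for the benzyl member, 35.7 kcal/mol, is higher than that for the 4-hydroxyphenyl member, 30.6 kcal/mol. Setting the two members against each other, the barrier in electronic energy above the reactant at its lowest located minimum at ωB97M-V/def2-TZVP//B3LYP-D3(BJ)/def2-SVP in the gas phase of the 4-hydroxyphenyl member lies 5.1 kcal/mol below that of the benzyl member. As to the size of that gap, the blind forecast of 2.5 kcal/mol for the gap by which the 4-hydroxyphenyl member would lie below the other, both barriers taken in electronic energy above the reactant at its lowest located minimum at ωB97M-V/def2-TZVP//B3LYP-D3(BJ)/def2-SVP in the gas phase, came out 2.6 kcal/mol too small.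

Now to the two transition states. The bond to ask about is C3-C1, the one that breaks at the carbon carrying the group. Bond orders are Wiberg bond orders in the IAO basis, at B3LYP-D3(BJ)/def2-SVP. For this breaking bond, the two members are about the same in the C3-C1 distance and the share of its change in bond order that C3-C1 has made, all at the transition state. As for the place of the saddle point on the way from reactant to product, the transition state is central in both members.

The step ends at the open dienes `[CH2:1]=[CH:4]/[CH:2]=[CH:3]/c1ccc(O)cc1` and `[CH2:1]=[CH:4]/[CH:2]=[CH:3]/Cc1ccccc1`. Each product keeps its group on C3, now a carbon of the diene. Comparing the two ends of the step, the reaction energy in electronic energy between the separate, relaxed molecules of the two sides at ωB97M-V/def2-TZVP//B3LYP-D3(BJ)/def2-SVP in the gas phase for the benzyl member, -9.8 kcal/mol, is higher than that for the 4-hydroxyphenyl member, -12.2 kcal/mol. For the method that gave the geometries, the barrier in electronic energy above the reactant at its lowest located minimum at B3LYP-D3(BJ)/def2-SVP in the gas phase for the benzyl member, 33.4 kcal/mol, is higher than that for the 4-hydroxyphenyl member, 26.5 kcal/mol.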